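As drawn in `O=[c:2]1[o:5][c:7](-c2cccc(-c3cccc(C(F)(F)F)c3)c2)[n:1][s:3]1>>O=[C:2]=[O:5].FC(F)(F)c1cccc(-c2cccc([C:7]#[N+:1][S-:3])c2)c1`, C2 carries an exocyclic carbonyl oxygen and C7 carries an aryl group. As drawn, from left to right, this step is a loss of carbon dioxide from a 1,3,4-oxathiazol-2-one to a nitrile sulfide.

The reactant is built on a five-membered ring, which reads round as C2, O5, C7, N1 and S3, with S3 joined back to C2. C2 therefore stands between O5 and S3 and holds the carbonyl oxygen as its third neighbour. C7 stands between O5 and N1 and holds the aryl group as its third neighbour. N1 and S3 are bonded to each other and carry no substituent. The aryl group on C7 is a phenyl ring with a second phenyl ring at the position meta to C7. That second ring bears a trifluoromethyl group at the position meta to the link between the two rings. None of the atoms of this biaryl unit is a labelled atom.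

Two bonds of the ring break: C7-O5 and S3-C2. These two bonds lie on opposite sides of the ring, so the ring opens into two fragments. One fragment holds C2, O5 and the carbonyl oxygen, and C2-O5 rises to a double bond in the linear carbon dioxide. The other fragment is `FC(F)(F)c1cccc(-c2cccc([C:7]#[N+:1][S-:3])c2)c1`, an open chain in which C7-N1 is drawn as a triple bond, N1 bears a formal positive charge, and S3 is a terminal atom with a formal negative charge.

Barriers from the reactant at its lowest located minimum, in electronic energy, in the gas phase, on geometries optimised at B3LYP-D3(BJ)/def2-SVP. The barrier of this step: 40.4 kcal/mol at M06-2X/def2-TZVP; 41.5 kcal/mol at ωB97M-V/def2-TZVP; the move, +1.1 kcal/mol. For that change the class's median is +1.1 kcal/mol over 170 steps computed alike; eight of ten lie between +0.7 kcal/mol and +1.2 kcal/mol; this step lies inside that span. In eight of ten or more of these steps the class's median, added to the barrier at M06-2X/def2-TZVP, gave the barrier at ωB97M-V/def2-TZVP to within 0.4 kcal/mol: on a next step of the class computed alike allow for that much. For this step too the sum came within the allowance: 41.5 kcal/mol, 0.0 kcal/mol from its barrier at ωB97M-V/def2-TZVP; taken as it is, the barrier at M06-2X/def2-TZVP misses that at ωB97M-V/def2-TZVP by 1.1 kcal/mol; this step is itself among the 170 steps counted.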